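I look at the structures with the forecaster's eyes. The forecaster thought at once of a nitrogen reaching across its own molecule to an alkene carbon. Here is the step as drawn: `[H]/N=[C:1](\[CH:6]=[CH:4]/C)[N:2](C)O>>[H]/N=[C:1]1\[CH-:6][C@@H:4](C)[N@@+:2]1(C)O`.

I read off what is plain. N2 carries a methyl group and a hydroxyl group. C4 carries a methyl group. N2-C4 forms, and that closes a ring of four atoms, namely N2, C1, C6 and C4. In the drawn product N2 bears a formal positive charge and C6 a formal negative charge. The bond C6-C4 drops to a single bond.

Now the forecaster's argument, kept short. The forecaster reasoned that a small ring with separated charges should lie high above the starting material. It reasoned that no surrounding medium would steady those charges. The forecaster argued that the transition state would inherit much of that cost. The forecaster judged the nitrogen to be a poor nucleophile with a hydroxyl group on it. It thought the imine side would be a weak home for the new carbanion. It reasoned that the ring closure would force a poor angle of approach onto the double bond. From all this the forecaster expected a high barrier. It expected a late transition state that would look like the product, and it expected the new bond to be well contracted there.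

I move on to the calculation. I start with geometry. The saddle point has a single imaginary frequency of 533i cm-1. There the calculation gives N2-C4 at 1.94 Å at the transition state. For reference I note N2-C4 at 1.55 Å at the product end of the path.

Next I want bond orders, and I need a convention: by bond order is meant the Wiberg bond order in the IAO basis, by charge the IAO charge, at B3LYP-D3(BJ)/def2-SVP. The calculation gives N2-C4 with a bond order of 0.52 at the transition state and C6-C4 with a bond order of 1.26. The other two ring bonds come out as C1-C6 with a bond order of 1.31 and N2-C1 with a bond order of 0.90. As for progress, N2-C4 has covered 59% of the way to its product bond order. On the course of the path, along the path the bonds change in one stage.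

What about the charges on the two atoms that join? On the carbon the calculation gives a charge of -0.10 e on C4 at the reactant end of the path and a charge of 0.05 e on C4 at the transition state. On the nitrogen it gives a charge of 0.00 e on N2 at the reactant end of the path and a charge of 0.09 e on N2 at the transition state.

Now energies. The convention comes in here: energies are given in electronic energy at ωB97M-V/def2-TZVP//B3LYP-D3(BJ)/def2-SVP in the gas phase, unless something else is named, and a barrier is counted from the minimum at the reactant end of the path. The calculation gives a barrier of 53.2 kcal/mol in electronic energy above the minimum at the reactant end of the path at ωB97M-V/def2-TZVP//B3LYP-D3(BJ)/def2-SVP in the gas phase. For the whole step it gives a reaction energy of 36.3 kcal/mol in electronic energy between the minima at the two ends of the path at ωB97M-V/def2-TZVP//B3LYP-D3(BJ)/def2-SVP in the gas phase.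

I go through the items one at a time. On the height of the climb: the blind forecast of 50.0 kcal/mol for the barrier in electronic energy above the minimum at the reactant end of the path at ωB97M-V/def2-TZVP//B3LYP-D3(BJ)/def2-SVP in the gas phase came out 3.2 kcal/mol too low. On the length of the new bond: the blind forecast of 1.80 Å for N2-C4 at the transition state came out 0.14 Å too short, which counts as a hit. On the position of the saddle point along the path: the blind forecast that the transition state would be late does not hold: the transition state is central.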